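`Fc1cccc(/[CH:5]=[CH:6]/[CH2:9][N:7]=[N+:4]=[N-:8])c1`

N8-C5 has to form and N7-C9 has to break in the reaction as drawn: `Fc1cccc(/[CH:5]=[CH:6]/[CH2:9][N:7]=[N+:4]=[N-:8])c1>>Fc1cccc([C@@H:5]([N:8]=[N+:4]=[N-:7])[CH:6]=[CH2:9])c1`. As drawn, from left to right, this step is a [3,3]-sigmatropic shift of an allylic azide (Winstein rearrangement).

The reactant is an allylic azide with an aromatic ring at the other end of its alkene. C9 is a methylene carbon with two hydrogens, bonded to C6 on one side and to N7 on the other. N7 opens the azide chain N7-N4-N8, in which N4 carries the formal positive charge and the end atom N8 the formal negative charge. C6 and C5 each bear one hydrogen and are joined by a double bond drawn trans. C5 also carries the benzene ring, which has a fluorine meta to the side chain. The ring and its fluorine have no bond on the list of changes.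

The reacting atoms make up one open chain in the reactant: N8, N4, N7, C9, C6, C5. N8-C5 forms between the two ends of that chain, and N7-C9 breaks in its middle. C9-C6 rises to a double bond, and C6-C5 drops to a single bond. N8-N4 and N4-N7 are drawn as double bonds on each side of the arrow, and the formal charges are what the drawing changes there: N7 is the negative end of the azide in the product, and N8 is neutral.

What is new in the product is the azide on C5. That carbon now bears N8, one hydrogen, the benzene ring and a vinyl group, and it is a stereocentre drawn with one configuration, while C9 is the terminal methylene of the vinyl group.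

Geometries from B3LYP-D3(BJ)/def2-SVP; on them electronic energies in the gas phase, barriers from the reactant at its lowest located minimum. The barrier of this step: 25.5 kcal/mol at B3LYP-D3(BJ)/def2-SVP; 23.1 kcal/mol at B3LYP-D3(BJ)/def2-TZVP; the move, -2.4 kcal/mol. Over 54 steps of the class, computed alike, that change has a median of -2.3 kcal/mol; its middle eight tenths run from -2.6 kcal/mol to -1.6 kcal/mol: this step lies inside that span. Add the class's median to a barrier at B3LYP-D3(BJ)/def2-SVP: in eight of ten or more of these steps the sum lay within 0.7 kcal/mol of the barrier at B3LYP-D3(BJ)/def2-TZVP; on a next step of the class allow for as much. For this step too the sum came within the allowance: 23.2 kcal/mol, 0.1 kcal/mol from its barrier at B3LYP-D3(BJ)/def2-TZVP; without the median added the miss is 2.4 kcal/mol; this step is itself among the 54 steps counted.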